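`F[C:2]([CH:3]=[CH2:1])=[CH2:7].O=C(C(F)(F)F)[CH:4]=[CH2:8]`

Every member pairs a diene that carries a varied group on C2 with the same ketone, `[CH2:8]=[CH:4]C(=O)C(F)(F)F`. In that ketone C4 bears the carbonyl carbon, which is joined to a trifluoromethyl group, and C8 is a methylene end. On the diene, C1 and C7 are both methylene ends, C3 carries one hydrogen, and C2 carries the group that varies. C2 is joined directly to C7 and reaches C1 through C3.

Which bonds change? The labels are the same in all five members, and the fluoro reaction can serve as the picture: `F[C:2]([CH:3]=[CH2:1])=[CH2:7].O=C(C(F)(F)F)[CH:4]=[CH2:8]>>O=C(C(F)(F)F)[C@H:4]1[CH2:1][CH:3]=[C:2](F)[CH2:7][CH2:8]1`. Two bonds form, C1-C4 and C7-C8, and a ring of six atoms closes. C3-C2 rises to a double bond, while C1-C3, C2-C7 and C4-C8 drop to a single bond. The varied group stays on C2, at one end of the new ring double bond.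

What differs from member to member? The dienes are `[CH2:1]=[CH:3][C:2](=[CH2:7])F` (fluoro), `[CH2:1]=[CH:3][C:2](=[CH2:7])C#N` (cyano), `[CH2:1]=[CH:3][C:2](=[CH2:7])Br` (bromo), `[CH2:1]=[CH:3][C:2](=[CH2:7])Cl` (chloro) and `[CH2:1]=[CH:3][C:2](=[CH2:7])C` (methyl). Three of them put a halogen atom on C2: fluoro, bromo and chloro. The other two put a carbon atom there. In the cyano member that carbon is triple-bonded to nitrogen, and in the methyl member it carries three hydrogens.

What should the group on C2 do to the barrier? The forecaster reasoned that the carbonyl and the trifluoromethyl group pulled density away from C4 and C8. It reasoned that the diene would supply the electrons and that the dienophile would accept them. Whatever raised the electron density of the diene at C1 and C7 should lower the barrier. The forecaster judged that the methyl group was the only pure donor of the five. It expected that methyl would raise the diene frontier orbital and have the lowest barrier. The forecaster thought that each halogen combined lone-pair donation with inductive withdrawal. The pull should be strongest for fluorine, leaving that diene close to neutral or slightly withdrawing. The pull of chlorine and especially bromine should be weaker, and the large soft halogen should polarize toward the dienophile. The forecaster expected that bromo would come just below chloro and that both would come below fluoro. The cyano group was thought to be a strong acceptor conjugated directly into the diene. It should lower the diene frontier orbital and make the diene compete with the dienophile for electrons. The forecaster expected that cyano would have the highest barrier of all.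

How high are the barriers, then? The level is ωB97M-V/def2-TZVP//B3LYP-D3(BJ)/def2-SVP in the gas phase and the energies are given in electronic energy, unless something else is named; a barrier is counted from the separated molecules. The blind forecast that the barriers would rise in the order the methyl member, the bromo member, the chloro member, the fluoro member and the cyano member holds as far as the calculation tells them apart: in rising order of the barrier in electronic energy above the separated molecules at ωB97M-V/def2-TZVP//B3LYP-D3(BJ)/def2-SVP in the gas phase: the methyl member, 11.1 kcal/mol; the bromo member, 12.7 kcal/mol, and the chloro member, 12.7 kcal/mol, and the fluoro member, 13.2 kcal/mol, and the cyano member, 13.3 kcal/mol, about the same. The five barriers span a range of 2.2 kcal/mol between the lowest and the highest value of the barrier in electronic energy above the separated molecules at ωB97M-V/def2-TZVP//B3LYP-D3(BJ)/def2-SVP in the gas phase in the series.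

What of the reaction energy, member by member? With fluorine on C2, the calculation arrives at a reaction energy for the fluoro member of -47.0 kcal/mol in electronic energy between the separate, relaxed molecules of the two sides at ωB97M-V/def2-TZVP//B3LYP-D3(BJ)/def2-SVP in the gas phase. The cyano group on C2 brings a reaction energy for the cyano member of -48.2 kcal/mol in electronic energy between the separate, relaxed molecules of the two sides at ωB97M-V/def2-TZVP//B3LYP-D3(BJ)/def2-SVP in the gas phase. Bromine there comes with a reaction energy for the bromo member of -48.1 kcal/mol in electronic energy between the separate, relaxed molecules of the two sides at ωB97M-V/def2-TZVP//B3LYP-D3(BJ)/def2-SVP in the gas phase. Chlorine gives a reaction energy for the chloro member of -48.0 kcal/mol in electronic energy between the separate, relaxed molecules of the two sides at ωB97M-V/def2-TZVP//B3LYP-D3(BJ)/def2-SVP in the gas phase. The methyl group on C2 goes with a reaction energy for the methyl member of -47.3 kcal/mol in electronic energy between the separate, relaxed molecules of the two sides at ωB97M-V/def2-TZVP//B3LYP-D3(BJ)/def2-SVP in the gas phase.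

How far apart are C1 and C4 at the saddle point? The optimised structures show a C1-C4 distance of 2.73 Å at the transition state of the fluoro member, a C1-C4 distance of 2.70 Å at the transition state of the cyano member and a C1-C4 distance of 2.69 Å at the transition state of the bromo member. The other two have a C1-C4 distance of 2.70 Å at the transition state of the chloro member and a C1-C4 distance of 2.73 Å at the transition state of the methyl member.

A further measure is the bond order: bond orders are Wiberg bond orders in the IAO basis, at B3LYP-D3(BJ)/def2-SVP. On the position of the saddle point along the path, the transition state is early in all five members. How far has each forming bond moved? Take the methyl diene: C1-C4 has covered 14% of the way to its product bond order at the transition state of the methyl member, and C7-C8 has covered 45% of the way to its product bond order. With the cyano diene, C1-C4 has covered 16% of the way to its product bond order at the transition state of the cyano member, and C7-C8 has covered 45% of the way to its product bond order. Among the halogen members, at the transition state of the fluoro member, C1-C4 is less advanced than C7-C8, and at the transition state of the bromo member, C7-C8 is further along than C1-C4. At the transition state of the chloro member, C1-C4 is less advanced than C7-C8.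

How evenly do the two forming bonds change in each member? The calculation finds a synchronicity of 0.50 at the transition state of the fluoro member, a synchronicity of 0.52 at the transition state of the cyano member and a synchronicity of 0.53 at the transition state of the bromo member. The remaining structures carry a synchronicity of 0.52 at the transition state of the chloro member and a synchronicity of 0.48 at the transition state of the methyl member.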